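Groups at the reacting atoms, straight off the drawing: `CC[O:2][C@:8]1(C[Si](C)(C)C)[N:6]=[N:3]1>>CC[O:2][C:8]C[Si](C)(C)C.[N:6]#[N:3]`. The step drawn here, read from left to right, is a loss of dinitrogen from a diazirine to a carbene.

The left side is a single molecule, `CC[O:2][C:8]1(C[Si](C)(C)C)[N:6]=[N:3]1`. Its ring has three atoms: C8, N6 and N3. C8 is the one carbon in that ring, and it carries two substituents outside it: an ethoxy group, attached through O2, and a methylene carbon that holds a trimethylsilyl group. The silicon is therefore one atom removed from C8, with the methylene carbon in between, while O2 sits directly on C8. N6 and N3 carry no substituents; each is bonded only to the other and to C8.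

The right side has two molecules. One is `CC[O:2][C:8]C[Si](C)(C)C`, where C8 has two neighbours, O2 and the methylene carbon. The other is `[N:6]#[N:3]`, made up of N6 and N3. Two bonds break, C8-N6 and C8-N3, which opens the ring and leaves C8 with no nitrogen partner. No new bond appears between atoms that were unconnected on the left. The N6-N3 bond is drawn double on the left and triple on the right. Neither side carries a formal charge.

Both levels are run on one set of geometries, from B3LYP-D3(BJ)/def2-SVP; the energies are electronic, in the gas phase; by reaction energy is meant the difference between the separate, relaxed molecules of the two sides. This step's reaction energy is 0.8 kcal/mol at B3LYP-D3(BJ)/def2-SVP and -7.5 kcal/mol at B3LYP-D3(BJ)/def2-TZVP, a shift of -8.3 kcal/mol; the two levels give the reaction energy opposite signs. In this class, with 107 steps counted, the median shift is -7.9 kcal/mol and eight of ten fall between -8.5 kcal/mol and -7.2 kcal/mol; this step is among those counted and lies inside that span. On a further step of the class, the estimate of the reaction energy at B3LYP-D3(BJ)/def2-TZVP is the value at B3LYP-D3(BJ)/def2-SVP less 7.9 kcal/mol; the margin is 0.7 kcal/mol, as far as that span reaches from the median; it is the shift's spread that the margin measures: how near either level comes to the true value is another matter. On this step: 0.8 kcal/mol less 7.9 kcal/mol gives -7.1 kcal/mol; the value computed at B3LYP-D3(BJ)/def2-TZVP is -7.5 kcal/mol, a gap of 0.4 kcal/mol, inside the margin.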